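`COC[C@@]1(C)C[C@@H:9]2[CH:3]=[N:8][C@@:2]1(C)[N:5]=[N:1]2`

C2 carries a methyl group and no hydrogen. Its other neighbours are N5, N8 and a quaternary ring carbon, and that carbon carries a second methyl group and a methoxymethyl group. C9 carries one hydrogen, and its neighbours are N1, C3 and a ring methylene group, which is joined in turn to the quaternary carbon. C3 carries one hydrogen as well. N1, N5 and N8 carry no substituents.

The whole reactant is `COC[C@@]1(C)C[C@@H]2C=N[C@@]1(C)N=N2`, or with its labels `COC[C@@]1(C)C[C@@H:9]2[CH:3]=[N:8][C@@:2]1(C)[N:5]=[N:1]2`. C2 and C9 are its two bridgeheads, and three bridges of two atoms each run between them: N5 and N1 joined by a double bond, N8 and C3 joined by a double bond, and the quaternary carbon and the methylene group joined by a single bond.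

Written out in full, the step is `COC[C@@]1(C)C[C@@H:9]2[CH:3]=[N:8][C@@:2]1(C)[N:5]=[N:1]2>>COC[C@@]1(C)C[CH:9]=[CH:3][N:8]=[C:2]1C.[N:1]#[N:5]`. C2-N5 breaks and N1-C9 breaks, which takes the bridge of two nitrogen atoms out of the molecule as `[N:1]#[N:5]`. In the same step N5-N1 rises to a triple bond, C2-N8 rises to a double bond, C9-C3 rises to a double bond, and C3-N8 drops to a single bond.

What stays behind is `COC[C@@]1(C)C[CH:9]=[CH:3][N:8]=[C:2]1C`, a six-membered ring with one nitrogen atom in it. C2 keeps its methyl group and stays bonded to the quaternary carbon. The quaternary carbon keeps its methyl group and its methoxymethyl group. The methylene group stays between the quaternary carbon and C9, and C9 and C3 each keep one hydrogen. Of the three stereocentres drawn in the reactant, the quaternary carbon alone remains one in the product.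

As drawn, this reaction is a retro-Diels-Alder loss of dinitrogen from the bicyclic adduct of an azine and an alkene; a card of that class is counted over 40 such reactions that we have computed ourselves, each with a path that joins its two ends; all of them start from the adduct of a 1,2,4-triazine and a 1,1-disubstituted alkene. A barrier counts from the minimum at the reactant end of the path; all energies are electronic, at ωB97M-V/def2-TZVP//B3LYP-D3(BJ)/def2-SVP in the gas phase. From 9.3 kcal/mol to 11.2 kcal/mol run the middle eight tenths of the card's barriers; the median of all is 10.2 kcal/mol. Tried on its own members, each left out in turn, the median of the others misses the calculated barrier by 0.7 kcal/mol on the mean; 100% of these estimates lie within two kcal/mol. The card's estimate for this reaction, made without it, comes to 10.2 kcal/mol. The calculation gives a barrier of 10.4 kcal/mol. Against the card's middle eight tenths this barrier lies inside the span. At 0.2 kcal/mol too low, the estimate's miss is smaller than the card's mean error of 0.7 kcal/mol. At the saddle point, C2-N5 measures 1.80 Å to 1.87 Å in eight of ten of the card's reactions, 1.82 Å by the card's estimate and 1.82 Å in the calculation; N1-C9 measures 1.77 Å to 1.84 Å in eight of ten of the card's reactions, 1.82 Å by the card's estimate and 1.83 Å in the calculation. As judged by how far its bonds have changed, the saddle point is early.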